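What sits on the atoms that will react? The ketene, with its labels, is `c1ccc([C:5]([CH:7]=[C:8]=[O:4])=[O:1])cc1`, and the alkyne is `C[C:2]#[CH:6]`. C5 carries the phenyl ring and the acyl oxygen O1. C5 is joined to C7, which carries one hydrogen, and C7 is joined to the ketene carbon C8, which carries O4. In the alkyne, C2 carries the methyl group and C6 carries a hydrogen.

What must happen? O1 and C8 are the two ends that take up the alkyne, and either alkyne carbon can go to either end. That makes a fork. One way is drawn as `c1ccc([C:5]([CH:7]=[C:8]=[O:4])=[O:1])cc1.C[C:2]#[CH:6]>>C[c:2]1[c:8](=[O:4])[cH:7][c:5](-c2ccccc2)[o:1][cH:6]1`: O1-C6 forms and C8-C2 forms, which puts the methyl-bearing carbon on the ketene carbon and gives `Cc1coc(-c2ccccc2)cc1=O`. The other way is drawn as `c1ccc([C:5]([CH:7]=[C:8]=[O:4])=[O:1])cc1.C[C:2]#[CH:6]>>C[c:2]1[o:1][c:5](-c2ccccc2)[cH:7][c:8](=[O:4])[cH:6]1`: O1-C2 forms and C8-C6 forms, which puts the methyl-bearing carbon on the acyl oxygen and gives `Cc1cc(=O)cc(-c2ccccc2)o1`. Each product holds a six-membered ring.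

Can the structures alone choose between these? A forecaster was asked to try. The forecaster argued that C8 would be the electrophilic site of the ketene and that O1 would be its donor-like end. The forecaster reasoned that the methyl group would stabilize positive character on C2. It reasoned that C6 should then attack C8 while C2 would close onto O1. The forecaster thought that the rival path would leave positive charge on the unsubstituted end C6, where it would be poorly stabilized. The forecaster expected that the path with the substituted carbon at the acyl oxygen would have the lower barrier. The forecaster reasoned that the methyl group would be a weak perturbation on the alkyne and judged that this should limit the gap between the two barriers.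

What follows is electronic energy at ωB97M-V/def2-TZVP on geometries from B3LYP-D3(BJ)/def2-SVP in the gas phase wherever nothing else is named, with each barrier counted from the separated molecules. On the order of the two barriers, the blind forecast that the substituted carbon at acyl oxygen path would have the lower barrier holds: the barrier in electronic energy above the separated molecules at ωB97M-V/def2-TZVP//B3LYP-D3(BJ)/def2-SVP in the gas phase on the substituted carbon at ketene carbon path, 24.8 kcal/mol, is higher than that on the substituted carbon at acyl oxygen path, 20.0 kcal/mol. The blind forecast of 4.0 kcal/mol for the gap by which the substituted carbon at acyl oxygen path would lie below the other, both barriers taken in electronic energy above the separated molecules at ωB97M-V/def2-TZVP//B3LYP-D3(BJ)/def2-SVP in the gas phase, came out 0.8 kcal/mol too small, which counts as a hit.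

How large is the gap itself? The barrier in electronic energy above the separated molecules at ωB97M-V/def2-TZVP//B3LYP-D3(BJ)/def2-SVP in the gas phase of the substituted carbon at ketene carbon path lies 4.8 kcal/mol above that of the substituted carbon at acyl oxygen path. The substituted carbon at acyl oxygen path is favoured over the substituted carbon at ketene carbon path, of the paths computed.

A gap between two barriers says nothing yet about the structures behind it. The next thing to know is how the two saddle points differ. How far have the new bonds come at each? By bond order is meant the Wiberg bond order in the IAO basis, by charge the IAO charge, at B3LYP-D3(BJ)/def2-SVP. The transition state is early in both paths. Each path has two new bonds to watch. O1-C2 has made 11% of its change in bond order at the transition state of the substituted carbon at acyl oxygen path, and C8-C6 has made 36% of its change in bond order. Which of that pair has moved further? At the transition state of the substituted carbon at acyl oxygen path, C8-C6 is further along than O1-C2. And the other path? O1-C6 has made 17% of its change in bond order at the transition state of the substituted carbon at ketene carbon path, and C8-C2 has made 32% of its change in bond order.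

Are the two ends of the ketene charged differently at the two saddle points? For the acyl oxygen, the charge on O1 at the transition state of the substituted carbon at acyl oxygen path, -0.48 e, is more negative than that at the transition state of the substituted carbon at ketene carbon path, -0.45 e. The charge on C8 at the transition state of the substituted carbon at acyl oxygen path, 0.42 e, and that at the transition state of the substituted carbon at ketene carbon path, 0.42 e, are about the same. What about the alkyne carbons? They carry a charge of 0.15 e on C2 at the transition state of the substituted carbon at acyl oxygen path and a charge of -0.26 e on C6. The same two atoms carry a charge of -0.07 e on C2 at the transition state of the substituted carbon at ketene carbon path and a charge of -0.06 e on C6.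

What of the two products, measured from the starting molecules? The reaction energy in electronic energy between the separate, relaxed molecules of the two sides at ωB97M-V/def2-TZVP//B3LYP-D3(BJ)/def2-SVP in the gas phase on the substituted carbon at acyl oxygen path, -57.5 kcal/mol, is lower than that on the substituted carbon at ketene carbon path, -55.5 kcal/mol.

One doubt remains: how much hangs on the method? The barrier in electronic energy above the separated molecules at B3LYP-D3(BJ)/def2-SVP in the gas phase on the substituted carbon at ketene carbon path, 16.5 kcal/mol, is higher than that on the substituted carbon at acyl oxygen path, 12.3 kcal/mol.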